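Take `C[C@H:8]1[C:7](=O)[N:5](O)[CH2:9]1>>C[CH:8]=[C:7]=O.O[N:5]=[CH2:9]`, the first reaction. Two bonds break in it, C8-C9 and N5-C7, and none forms. Both belong to one ring of four atoms, closed by C8, C7, N5 and C9, and they stand opposite each other in that ring. C7 carries the carbonyl oxygen and is bonded to N5, which carries a hydroxyl group: the molecule is a cyclic amide with an oxygen on its nitrogen. C8 bears a methyl group and one hydrogen, and C9 is a methylene carbon. The two ring bonds that remain change as well: C8-C7 rises to a double bond, and C9-N5 rises to a double bond. The ring is then gone. C8 and C7 stand in a ketene that still has the methyl group on C8 and the carbonyl oxygen on C7, and C9 and N5 stand in the oxime of formaldehyde, with the hydroxyl group still on N5. C8 is drawn as a stereocentre at the start and as a doubly bonded carbon at the end. At the transition state the reacting atoms form a ring of four atoms, the same four that make up the drawn ring.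

Beside it stands `C=[C:14]([C:1](=C)N)/[CH:2]=[CH:12]\[OH:11]>>C=[CH:1]N.C=[C:14]=[CH:2][CH:12]=[O:11]`, the second reaction. Here C1-H11 forms, and O11-H11 and C1-C14 break. The molecule is an open chain with no ring in it. C1 bears an amino group and, by a double bond, a methylene end. C14 bears another methylene end in the same way and links C1 to C2. C2 is double-bonded to C12, and C12 carries the hydroxyl oxygen O11: that end of the chain is an enol. H11 passes from O11 to C1, and the chain is cut between C1 and C14. With H11, the atoms C1, C14, C2, C12 and O11 make up the ring of six atoms that the reacting atoms form at the transition state. The bonds along the chain change too: C12-O11 rises to a double bond, C14-C2 rises to a double bond, and C12-C2 drops to a single bond. At the end C1 sits in an enamine, with its amino group, its methylene end and H11 around it. C14, C2 and C12 sit in the other fragment, where the methylene end, C14 and C2 make up a cumulated run of double bonds and C12 is an aldehyde carbon with O11 as its carbonyl oxygen.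

Read side by side, the two reactants each carry one nitrogen atom and one hydroxyl group. In the first reaction the hydroxyl group sits on nitrogen, in the second on carbon. The first reaction starts from a ring and a carbonyl group; the second starts from an open chain, and its carbonyl group appears in a product. In the first reaction the ring is cut at two opposite bonds; in the second one carbon-carbon bond of the chain is cut and a hydrogen changes place. The methyl group and the hydroxyl group of the first reaction stand outside the bonds that change, and the amino group and the two methylene ends of the second stand outside them too. Each reaction ends with a cumulated pair of double bonds, carbon to carbon to oxygen in the first and carbon to carbon to carbon in the second. Across the two drawings, in the second reaction a hydrogen is among the atoms whose bonds form or break, in the first reaction none is; both start from one molecule and end as more than one; the two are paired because their electronic barriers lie within 5.0 kcal/mol, their heavy atoms within three, they share no molecule and are not of one class.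

The hydrogens of the first reaction sit on the methyl group, on C8, on C9 and on the hydroxyl oxygen, and each stays on its atom. Those of the second reaction sit on the two methylene ends, on the amino nitrogen, on C2, on C12 and on O11, and H11 alone moves.

All barriers here stand at ωB97M-V/def2-TZVP on geometries from B3LYP-D3(BJ)/def2-SVP in the gas phase; each barrier is counted from the minimum at the reactant end of the path. Zero-point and thermal terms come from a frequency calculation at B3LYP-D3(BJ)/def2-SVP, at 298.15 K.

For the first reaction, in kcal/mol: 67.3 in electronic energy, 64.0 with zero-point energy, 64.0 as an enthalpy, 64.3 as a free energy (harmonic, 1 atm), 64.2 as a free energy (low modes after Grimme, 1 M).

The barrier of the second reaction, kind by kind, in kcal/mol: 71.8 (electronic energy), 67.5 (with zero-point energy), 67.6 (enthalpy), 67.8 (free energy, harmonic, 1 atm), 67.5 (free energy, low modes after Grimme, 1 M).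

A move of the standard state from 1 atm to 1 M changes neither free-energy barrier: one species goes in and one saddle point comes out in each reaction. What is left of the last step once the standard state is set aside, about 0.0 in the first reaction and about -0.3 kcal/mol in the second, is the low modes' treatment after Grimme.

The second reaction's barrier is the higher in both: by 4.5 kcal/mol in electronic energy and by 3.3 kcal/mol in free energy (low modes after Grimme, 1 M), a gap narrower by 1.2 kcal/mol. Zero-point energy gives +1.0, the step to enthalpy -0.1, the step to free energy +0.1 and the last step +0.2 kcal/mol to the first reaction's barrier less the second's; a plus raises the first reaction's barrier against the second's. Of the four steps zero-point energy moves the gap most; that step leads in 81 of every 100 pairs of this kind (a hydrogen at the changing bonds in one reaction alone; both from one molecule to more than one) chosen as this one is, computed alike, in which one step leads at all. Zero-point energy shifts the second reaction's barrier by -4.3 and the first reaction's by -3.3 kcal/mol; the lower of the two steps is the second reaction's.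

In the second reaction O11-H11 sits at the end of the open chain, on the oxygen attached to C12. The drawings show seven bonds to hydrogen at the start of the first reaction and nine at the start of the second. The first reaction has seven modes above 2,500 cm-1 in the reactant and seven at the saddle point; the second has nine and eight; in both the first count equals the number of bonds to hydrogen atoms; in the second reaction one bond to hydrogen breaks, O11-H11, and one such mode is missing at the saddle point; in the first reaction none breaks and none is missing. The modes above 2,500 cm-1 move the first reaction's barrier by -0.1 and the second's by -5.5 kcal/mol: the second reaction's part is the lower; all other modes together move the first's by -3.2 and the second's by +1.2 kcal/mol. The zero-point step is the lower where a hydrogen is among the atoms whose bonds form or break, as in 82 of 100 pairs of this kind; here every pair of the kind is counted, whichever step leads, and only the two zero-point steps are compared. Stretches of bonds to hydrogen make up the modes above 2,500 cm-1; the second reaction's saddle point has one such stretch fewer than the reactant, that of the bond to hydrogen that breaks, and that stretch's zero-point energy comes off the barrier; of the gap of 5.4 kcal/mol that the modes above 2,500 cm-1 put between the two zero-point steps, all other modes together close 4.4 kcal/mol again.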